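Exam question: how does the step `COC(=O)[C:7]#[N+:8][N-:1]C.COCC[C:2]#[CH:9]>>COCC[c:2]1[c:7](C(=O)OC)[n:8][n:1](C)[cH:9]1` run along its path, where does its transition state lie, and how high is its barrier?

The step drawn here, read from left to right, is a 1,3-dipolar cycloaddition of a nitrile imine to an alkyne.

At the reactant end of the path, the bonds are those drawn on the left. One partner, `COC(=O)[C:7]#[N+:8][N-:1]C`, holds the chain of atoms C7, N8 and N1. C7 carries the ester group and is joined by a triple bond to N8, which has a positive formal charge. N8 is joined to N1, which has a negative formal charge and carries a methyl group. The other partner, `COCC[C:2]#[CH:9]`, holds a triple bond between C2 and C9. C9 is the terminal carbon and bears a hydrogen, while C2 carries the chain that ends in the methoxy group.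

On the right stands `COCC[c:2]1[c:7](C(=O)OC)[n:8][n:1](C)[cH:9]1`, with a ring of five atoms: C2, C7, N8, N1 and C9. The ester group stands on C7, the methyl group on N1 and the chain on C2. Two bonds form to close this ring. C7-C2 forms between the carbon with the ester group and the inner carbon of the alkyne. N1-C9 forms between the nitrogen with the methyl group and the terminal carbon of the alkyne. C7-N8, N8-N1 and C2-C9 are present on the left and stand in the ring on the right.

Throughout, the level is B3LYP-D3(BJ)/def2-SVP in the gas phase, the energies are given in electronic energy and a barrier is counted from the complex of the two partners, unless something else is named. Further, bond orders are Wiberg bond orders in the IAO basis.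

The atoms to look at are C7 with C2 and N1 with C9, the two pairs that end up bonded. 4% of the way along the stretch of the path in which the bonds change, the electronic energy at B3LYP-D3(BJ)/def2-SVP in the gas phase lies 9.4 kcal/mol above the complex of the two partners; C7-C2 measures 2.57 Å (bond order 0.08), N1-C9 measures 2.61 Å (0.07).

Where does the transition state lie? 22% of the stretch of the path in which the bonds change lies before the transition state.

How far have the two forming bonds come there? Early or late is judged here by the bond orders: on average the two forming bonds have come 16% of their way at the transition state (early under 40%, late over 60%), which makes it early; the place on the way, in per cent of the stretch, is a second measure.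

How high does the transition state stand? The climb comes out as an 11.7 kcal/mol barrier above the complex of the two partners, in electronic energy at B3LYP-D3(BJ)/def2-SVP in the gas phase. Beside it stands a 13.4 kcal/mol barrier above the complex of the two partners, in electronic energy at ωB97M-V/def2-TZVP//B3LYP-D3(BJ)/def2-SVP in the gas phase.

Now look again at C7 with C2 and at N1 with C9. 76% of the way along the stretch of the path in which the bonds change, the electronic energy at B3LYP-D3(BJ)/def2-SVP in the gas phase lies 42.4 kcal/mol below the complex of the two partners; C7-C2 measures 1.60 Å (bond order 1.04), N1-C9 measures 1.81 Å (0.89). At 76% of that stretch the path is not yet at its end: the energy there lies 62.9 kcal/mol above the minimum at the product end of the path. The step comes with a -105.3 kcal/mol reaction energy between the minima at the two ends of the path, in electronic energy at B3LYP-D3(BJ)/def2-SVP in the gas phase.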